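The first thought on seeing `O=[C:5]1[CH2:4][C@:9](c2cccc(F)c2)(C(F)(F)F)[O:7]1>>O=[C:5]=[CH2:4].Fc1cccc([C:9](C(F)(F)F)=[O:7])c1` goes to the four-membered ring on the left. That ring is built from C5, C4, C9 and O7. C5 carries the exocyclic carbonyl oxygen, C4 is a methylene carbon, and C9 bears both an aryl ring and the trifluoromethyl group. The aryl ring carries its fluorine meta to C9. On the right stand two separate molecules: `[CH2:4]=[C:5]=O`, made from C4 and C5, and `[O:7]=[C:9](c1cccc(F)c1)C(F)(F)F`, which holds C9 and O7. Two bonds of the ring break, C4-C9 and O7-C5. C4-C5 rises to a double bond, and C9-O7 rises to a double bond. The aryl ring and the trifluoromethyl group stay attached to C9 on the product side.

The step drawn here, read from left to right, is a [2+2] cycloreversion of a beta-lactone to a ketene and a carbonyl compound.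

The forecaster reasoned that opening the ring would help the step along. It reasoned that this opening would release no carbon dioxide and would give two reactive unsaturated fragments. It expected the ketene to be a high-energy product. It expected the trifluoromethyl group beside the new carbonyl on C9 to destabilize that carbonyl. The step should therefore be clearly endothermic, and the barrier should be correspondingly high.

The forecaster argued that stretching C4-C9 would leave a developing positive centre at C9 that the aryl ring could delocalize. Negative charge would then gather on C4 and the carbonyl oxygen. The forecaster judged this a reasonable charge pattern, though the trifluoromethyl group should resist cation character at C9. Stretching O7-C5 would instead put negative charge on O7 and positive character on C5, which the forecaster judged less comfortable. The forecaster concluded that C4-C9 would be considerably longer than O7-C5 at the transition state. O7-C5 should be only moderately extended from its normal single-bond length.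

The products should lie well above the reactant, and the transition state should resemble them. The forecaster pictured both bonds as substantially broken there, and it expected the ketene and carbonyl pi systems to be largely formed. The forecaster inferred that the transition state would be late.

The energies come next. What follows is enthalpy at ωB97M-V/def2-TZVP on geometries from B3LYP-D3(BJ)/def2-SVP in the gas phase wherever nothing else is named, with each barrier counted from the reactant at its lowest located minimum. For the two sides of the step, the calculation arrives at a reaction energy in enthalpy between the separate, relaxed molecules of the two sides at ωB97M-V/def2-TZVP//B3LYP-D3(BJ)/def2-SVP in the gas phase that comes to 29.0 kcal/mol. The saddle point between them comes next, at five levels. The barrier in enthalpy above the reactant at its lowest located minimum in the gas phase, always with the saddle point and the minima on both sides as optimised at B3LYP-D3(BJ)/def2-SVP, comes to 50.6 kcal/mol at B3LYP-D3(BJ)/def2-SVP, 49.6 kcal/mol at B3LYP-D3(BJ)/6-31G(d), 47.8 kcal/mol at B3LYP-D3(BJ)/def2-TZVP, 54.4 kcal/mol at PBE0-D3(BJ)/def2-TZVP and 55.8 kcal/mol at ωB97M-V/def2-TZVP. The blind forecast of 50.0 kcal/mol for the barrier in enthalpy above the reactant at its lowest located minimum at ωB97M-V/def2-TZVP//B3LYP-D3(BJ)/def2-SVP in the gas phase lies 5.8 kcal/mol under the calculated value.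

The gas phase is one medium among several in the calculation. Going from the gas phase to a conductor-like polarizable continuum model of toluene at B3LYP-D3(BJ)/def2-SVP, in electronic energy, raises the barrier, counted from the reactant at its lowest located minimum, by 1.1 kcal/mol. Going from the gas phase to a conductor-like polarizable continuum model of acetonitrile at B3LYP-D3(BJ)/def2-SVP, in electronic energy, raises the barrier, counted from the reactant at its lowest located minimum, by 2.0 kcal/mol.

The geometry of the ring is the next question. The optimised structures have C4-C9 measuring 1.55 Å at the reactant end of the path and C4-C9 measuring 2.18 Å at the transition state. On the carbon-carbon distance, the forecast of 2.25 Å for C4-C9 is 0.07 Å longer than the calculated value and counts as a hit. For the bond to the ring oxygen, the same structures have O7-C5 measuring 1.38 Å at the reactant end of the path and O7-C5 measuring 1.85 Å at the transition state. The forecast of 1.85 Å for O7-C5 is exactly the calculated value and counts as a hit.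

The motion across the saddle point can be read from its vibration. The saddle point has a single imaginary frequency of 561i cm-1, and the path runs in one stage. C4-C9 makes up 34% of the stretching of the two breaking bonds in the imaginary mode, and O7-C5 makes up 66% of the stretching of the two breaking bonds in the imaginary mode.

How far the bonds have come is the last question. By bond order is meant the Wiberg bond order in the IAO basis, by charge the IAO charge, at B3LYP-D3(BJ)/def2-SVP. The two bonds that break show C4-C9 with a bond order of 0.37 at the transition state and O7-C5 with a bond order of 0.38. The two remaining ring bonds show C4-C5 with a bond order of 1.34 and C9-O7 with a bond order of 1.33. C4-C9 stands at 63% of its change in bond order, and O7-C5 stands at 62% of its change in bond order. C4-C9 and O7-C5 are about equally far along at the transition state. As for the position of the saddle point along the path, the blind forecast that the transition state would be late holds: this is a late transition state.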